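Seen for the first time, `C[C:5](=O)[C@:7]1(C)[CH:4]=[CH:1][C:2](F)=[CH:3]1>>C[C:5](=O)[C@@H:3]1[C:7](C)=[CH:4][CH:1]=[C:2]1F` draws the eye to the acetyl carbon C5, bonded to the ring carbon C7 that also carries a methyl group. The step drawn here, read from left to right, is a [1,5]-sigmatropic shift of an acyl group around a cyclopentadiene ring. The ring of the reactant is five-membered, with C7 as its saturated carbon, two double bonds, and the fluorine on C2. C3 is the ring neighbour of C7. C5-C7 breaks and C5-C3 forms. In the same step, C7-C4 rises to a double bond and C2-C1 rises to a double bond. C3-C2 drops to a single bond and C1-C4 drops to a single bond. In the product, C3 bears a hydrogen and the acetyl group, while C7 carries the methyl group on a ring double bond.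

The forecaster thought of C5 as the migrating atom. The forecaster reasoned that acyl groups should be good migrators because the empty carbonyl pi orbital could overlap with the pentadienyl fragment while the old sigma bond stretched. The forecaster pictured a bridged three-centre transition state with C5 above the region between C7 and C3. It judged that this arrangement would not be a dissociated pair. It concluded that the barrier should stay below what an alkyl migration would need. For the geometry, the forecaster argued from the two ends of the step. A methyl group on a ring double bond should be better placed than one on a quaternary carbon. The acetyl group would pass from a quaternary centre to a secondary one, so the forecaster expected the step to run somewhat downhill. The forecaster inferred that the breaking bond C5-C7 would stay shorter than the forming bond C5-C3. Both partial bonds should be clearly longer than a normal single bond and still far from broken. The forecaster judged this asymmetry to be modest, and it concluded that the saddle point would be central. It pictured the bridging geometry as essentially symmetric in character.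

The calculation now takes over, and the height of the barrier is the opening question. Energies are given in free energy (harmonic, 1 atm) at ωB97M-V/def2-TZVP//B3LYP-D3(BJ)/def2-SVP in the gas phase and a barrier is counted from the reactant at its lowest located minimum, unless something else is named. For this step the calculation gives a 23.9 kcal/mol barrier in free energy (harmonic, 1 atm) above the reactant at its lowest located minimum at ωB97M-V/def2-TZVP//B3LYP-D3(BJ)/def2-SVP in the gas phase. The blind forecast of 22.0 kcal/mol for the barrier in free energy (harmonic, 1 atm) above the reactant at its lowest located minimum at ωB97M-V/def2-TZVP//B3LYP-D3(BJ)/def2-SVP in the gas phase proved 1.9 kcal/mol too low, which counts as a hit.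

The next question concerns the two bonds to the migrating carbon. For the forming bond the optimised structures show C5-C3 at 1.54 Å at the product end of the path and C5-C3 at 1.90 Å at the transition state. The forecast of 2.15 Å for C5-C3 proved 0.25 Å too long. For the breaking bond the computed path has C5-C7 at 1.56 Å at the reactant end of the path and C5-C7 at 1.91 Å at the transition state. The forecast of 2.02 Å for C5-C7 proved 0.11 Å too long, which counts as a hit. C5-C3 at the transition state, 1.90 Å, and C5-C7, 1.91 Å, are about the same.

By bond order is meant the Wiberg bond order in the IAO basis, by charge the IAO charge, at B3LYP-D3(BJ)/def2-SVP. Within the ring, the saddle point carries a C7-C4 bond order of 1.31 at the transition state and a C2-C1 bond order of 1.38. The two remaining ring bonds on the list come to a C3-C2 bond order of 1.31 and a C1-C4 bond order of 1.43. The migrating carbon has a charge of 0.39 e on C5 at the reactant end of the path and a charge of 0.39 e on C5 at the transition state. The atom it departs from has a charge of -0.01 e on C7 at the reactant end of the path and a charge of 0.01 e on C7 at the transition state. The atom it arrives at has a charge of -0.22 e on C3 at the reactant end of the path and a charge of -0.20 e on C3 at the transition state.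

How far have the two bonds at C5 come at the saddle point? The computed structure has a C5-C3 bond order of 0.43 and a C5-C7 bond order of 0.43. C5-C3 has made 46% of its change in bond order, and C5-C7 has made 54% of its change in bond order. The two forming and breaking bonds have made 50% of their change in bond order on average, with a synchronicity of 0.92 at the transition state. Along the path the bonds change in one stage. The blind forecast that the transition state would be central holds: the saddle point is central.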